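`C/C(c1ccco1)=[C:3]1/[CH2:2][C:9](=O)[O:8]1`

The furan ring, joined through the carbon beside its oxygen, and a methyl group share one alkene carbon, and that carbon is double-bonded to C3 of the reactant in `C/C(c1ccco1)=[C:3]1/[CH2:2][C:9](=O)[O:8]1>>CC(c1ccco1)=[C:3]=[CH2:2].O=[C:9]=[O:8]`. The step drawn here, read from left to right, is a loss of carbon dioxide from a 4-alkylidene beta-lactone to an allene. In the reactant, C3 belongs to a four-membered ring with C2, C9 and O8. C2 is a methylene carbon with two hydrogens, and it stands between C3 and the carbonyl carbon C9. C9 carries the carbonyl oxygen and is singly bonded to the ring oxygen O8, which links back to C3. Two ring bonds break, C2-C9 and O8-C3, and these two share no atom. The ring comes apart into two molecules. C2-C3 rises to a double bond, and C9-O8 rises to a double bond. One product is an allene: C3 now bears two double bonds, one to the methylene carbon C2 and one to the carbon with the methyl group and the furan ring. The other product is carbon dioxide, in which C9 bears two double bonds to oxygen, one of them to O8. In this class one molecule passes through the saddle point; its barriers here are measured from the reactant at its lowest located minimum, at B3LYP-D3(BJ)/def2-SVP, gas phase, on that level's own geometries and harmonic frequencies. The energy that vibrations keep at absolute zero, the zero-point energy, differs between starting point and saddle point: that difference is added to the electronic barrier. With zero-point energy the barrier of this step reads 46.6 kcal/mol, in electronic energy 49.5 kcal/mol: they differ by the correction, -2.9 kcal/mol. Four in five of 60 counted steps of the class show a correction from -3.3 kcal/mol to -2.7 kcal/mol, median -3.0 kcal/mol; this step's correction lies inside that range. To estimate a further step of this class, take 3.0 kcal/mol off its electronic barrier and expect to be within 0.3 kcal/mol, as for at least four in five counted steps. Checked on this step itself: 46.5 kcal/mol from the rule, 46.6 kcal/mol from the calculation, a distance of 0.1 kcal/mol, inside the margin.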